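`FC(F)(F)c1ccc([N:3]=[N+:5]=[N-:8])cc1.C[CH:4]=[CH2:9]>>C[C@@H:4]1[N:3](c2ccc(C(F)(F)F)cc2)[N:5]=[N:8][CH2:9]1`

`C[Si](C)(C)[N:3]=[N+:5]=[N-:8].C[CH:4]=[CH2:9]>>C[Si](C)(C)[N:3]1[N:5]=[N:8][CH2:9][C@H:4]1C`

One class holds both reactions shown: taken from left to right as drawn, either one is a 1,3-dipolar cycloaddition of an azide to an alkene.

Both the 4-(trifluoromethyl)phenyl member and the trimethylsilyl member have propene on the left-hand side, with C4 bearing the methyl group and joined by a double bond to the methylene end, C9. Beside propene stands an azide, a chain of three nitrogen atoms in the sequence N3, N5, N8, drawn with a formal positive charge on N5 and a formal negative charge on N8. The right-hand side of each reaction is one molecule, a five-membered ring made up of N3, N5, N8, C9 and C4, and the formal charges of the azide are gone. Two bonds form: N3-C4 forms between the substituted nitrogen and the methyl-bearing carbon, and N8-C9 forms between the terminal nitrogen and the methylene carbon. N3-N5 drops to a single bond, and C4-C9 drops to a single bond. The one group changed from one member to the other is the substituent on N3: a 4-(trifluoromethyl)phenyl group, bonded through a ring carbon, in the 4-(trifluoromethyl)phenyl member, and a trimethylsilyl group, bonded through silicon, in the trimethylsilyl member. On both sides of each reaction this group stands directly on N3, an atom whose bonds change; on the right-hand side N3 is a ring atom. Within the 4-(trifluoromethyl)phenyl group, the trifluoromethyl part stands further off, at the para position of the benzene ring. Within the trimethylsilyl group, the three methyl groups stand on silicon, next to N3.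

A difference of 1.0 kcal/mol or less is too close to call; above that, the lower reaction energy is the more negative or less positive one; reactants and products keep the structures optimised at B3LYP-D3(BJ)/def2-SVP, where their harmonic frequencies are computed as well; only the kind of energy changes; level and medium stay B3LYP-D3(BJ)/def2-SVP and the gas phase; both reaction energies are defined alike: the difference between the separate, relaxed molecules of the two sides, with the left-hand side subtracted; in the free energies the temperature is 298.15 K and each molecule is an ideal gas at 1 atm; two molecules end as one in both reactions: translation and rotation are given up for vibration, a loss of entropy that the free energy counts and the electronic energy does not.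

The reaction energies in electronic energy are -29.3 kcal/mol (the 4-(trifluoromethyl)phenyl member) and -21.7 kcal/mol (the trimethylsilyl member); the two differ by 7.6 kcal/mol, with the 4-(trifluoromethyl)phenyl member the lower.

For the reaction energy in free energy the calculation returns -11.7 kcal/mol for the 4-(trifluoromethyl)phenyl member and -3.9 kcal/mol for the trimethylsilyl member; the difference comes to 7.8 kcal/mol, and the lower value belongs to the 4-(trifluoromethyl)phenyl member.

On paper, the trimethylsilyl member's reaction forwards and the 4-(trifluoromethyl)phenyl member's backwards add up to an exchange, whose energy is the trimethylsilyl member's reaction energy less the 4-(trifluoromethyl)phenyl member's.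

The shifts from electronic energy to free energy are +17.6 kcal/mol (the 4-(trifluoromethyl)phenyl member) and +17.8 kcal/mol (the trimethylsilyl member); with its sign, the difference is +7.6 kcal/mol before and +7.8 kcal/mol after the change, 0.2 kcal/mol apart.

For this class the count runs over 490 pairs, which draw on 505 reactions: the median sizes are 17.6 kcal/mol for the shift of a reaction energy and 0.4 kcal/mol for the change of a difference; in eight pairs out of ten the change stays at 0.7 kcal/mol or less; a lower member is named in electronic energy in 350 pairs; in free energy that member stays lower in 320, gives way in 1, and the call is too close in 29; this pair was itself counted.

On a further pair from this class, the difference in free energy can be put equal to the one in electronic energy, a rule that is off by 0.7 kcal/mol or less eight times out of ten; the lower member stays the lower in 320 of 350 pairs that can be ranked; single reaction energies are shifted at least twice as much, 17.6 kcal/mol against 0.4 kcal/mol in the median; the 0.7 kcal/mol reflects how the differences scatter, not how accurate the harmonic treatment is.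

The rule, applied to this pair, misses by 0.2 kcal/mol, within the 0.7 kcal/mol allowed; the 4-(trifluoromethyl)phenyl member stays the lower member, in electronic energy and in free energy.

How often such an estimate holds was counted on some computed cases of the class; for further cases it may hold less often.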